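`CC[C@@:5]1(CC(=O)OC)[CH2:8][C:1](=O)[O:3]1>>CC[C:5](CC(=O)OC)=[O:3].O=[C:1]=[CH2:8]`

`CC[C@@:5]1(c2cc(F)cc(F)c2)[CH2:8][C:1](=O)[O:3]1>>CC[C:5](c1cc(F)cc(F)c1)=[O:3].O=[C:1]=[CH2:8]`

Each of the two reactions drawn here, read from left to right, is a [2+2] cycloreversion of a beta-lactone to a ketene and a carbonyl compound.

The one change between the two structures is the group on C5: the (methoxycarbonyl)methyl member has a methylene carrying a methyl ester there, and the 3,5-difluorophenyl member has a phenyl ring with two fluorine atoms in that place, bonded through a ring carbon. Each starting molecule is a beta-lactone, a four-membered ring made of three carbons and one oxygen. In that ring, C5 is bonded to O3 and C8, C8 is a methylene bonded to C1, and C1 is the carbonyl carbon, bonded to O3 and carrying its own oxygen outside the ring. C5 carries an ethyl group in both members. Two ring bonds break in both reactions, C8-C5 and O3-C1. C8-C1 rises to a double bond, and so does C5-O3. The changed group stands directly on C5, one of the atoms that loses a bond. The products are ketene, made up of C1, C8 and the carbonyl oxygen and identical for both members, and a ketone with O3 on C5. In the (methoxycarbonyl)methyl member, the methyl ester of that ketone is joined to C5 through the methylene; in the 3,5-difluorophenyl member, C5 of the ketone is bonded directly to the phenyl ring.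

Both kinds of energy rest on the geometries computed at B3LYP-D3(BJ)/def2-SVP, and the harmonic frequencies are computed there too; gaps of 1.0 kcal/mol or less are left uncalled; the level B3LYP-D3(BJ)/def2-SVP and the gas phase hold for every barrier here; the zero of both barriers is the reactant at its lowest located minimum; the free energies are for 298.15 K, each molecule taken as an ideal gas at 1 atm.

In electronic energy, the (methoxycarbonyl)methyl member has a barrier of 51.1 kcal/mol and the 3,5-difluorophenyl member one of 49.1 kcal/mol: the two lie 2.0 kcal/mol apart, and the 3,5-difluorophenyl member has the lower barrier.

For the (methoxycarbonyl)methyl member the barrier in free energy is 48.6 kcal/mol, for the 3,5-difluorophenyl member it is 46.0 kcal/mol; between the two lies a gap of 2.6 kcal/mol, the 3,5-difluorophenyl member being the lower.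

With the change of the kind of energy the (methoxycarbonyl)methyl member's barrier moves by -2.5 kcal/mol and the 3,5-difluorophenyl member's by -3.1 kcal/mol; the gap between the two, counted as the 3,5-difluorophenyl member's barrier less the (methoxycarbonyl)methyl member's, changes from -2.0 kcal/mol to -2.6 kcal/mol, by 0.6 kcal/mol.

For the 170 pairs counted in this class, which 138 reactions make up, the same change of the kind of energy moves a barrier by 3.4 kcal/mol in the median and a pair's gap by 0.5 kcal/mol, sizes without sign; eight of ten gaps move by 0.8 kcal/mol or less; of the 129 pairs whose gap is called in electronic energy, the order is kept in free energy by 115, turned round by none and too close to call for 14; this pair is one of those counted.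

With a further pair of the class in view, what the gap is in electronic energy serves as the estimate in free energy, and 0.8 kcal/mol is what eight of ten keep within; the barriers themselves move at least twice as far: 3.4 kcal/mol in the median against 0.5 kcal/mol; these numbers are on the change of the kind of energy alone, not on how true the harmonic treatment is.

The gap of this pair moves by 0.6 kcal/mol, which lies within the 0.8 kcal/mol of eight in ten; and the order stands: the lower barrier is the 3,5-difluorophenyl member's in electronic energy and in free energy.

How often such an estimate holds was counted on some computed cases of the class; for further cases it may hold less often.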